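`COc1cc[n:7]cc1.Fc1ccc([CH2:8][Br:9])cc1`

A methoxy group sits para to the ring nitrogen N7 of `COc1cc[n:7]cc1`, and both ring neighbours of N7 carry hydrogen only. In `Fc1ccc([CH2:8][Br:9])cc1`, the methylene carbon C8 stands between Br9 and a benzene ring that has fluorine para to C8. Each partner holds a six-membered ring, and both partners are neutral as drawn. The reaction as drawn is `COc1cc[n:7]cc1.Fc1ccc([CH2:8][Br:9])cc1>>COc1cc[n+:7]([CH2:8]c2ccc(F)cc2)cc1.[Br-:9]`. The two bonds that change are N7-C8, which forms, and C8-Br9, which breaks. On the right-hand side N7 bears a formal positive charge and Br9 stands alone as bromide. As drawn, from left to right, this step is a Menshutkin-type alkylation of an azine or azole at nitrogen by an alkyl halide.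

From these structures the forecaster reasoned that the methoxy group would raise the electron density on N7. It reasoned that a better nucleophile should lower the barrier somewhat. The forecaster judged that the benzylic carbon should help the displacement and that bromide should be a good leaving group. It thought that the fluorine would have a small net effect. The forecaster expected N7-C8 to progress further at the saddle point and C8-Br9 to lag and complete beyond it. The forecaster argued that charge would be created from neutral partners. It concluded that the transition state should sit past the midpoint and count as late. The forecaster pictured a path that would run through a single saddle point in one concerted stage, with no hidden intermediate.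

Turning to the calculation, here the level is B3LYP-D3(BJ)/ma-def2-SVP (with p functions on hydrogen) in a conductor-like polarizable continuum model of acetonitrile, energies are told in electronic energy and a barrier is measured from the complex of the two partners, save where something else is named; the geometries were optimised in that medium too. The bond orders are of Wiberg's kind, in the IAO basis and the charges are IAO charges. On the shape of the path, the blind forecast that the path would run in one stage holds: the path has a single stage. The atoms to watch are N7, C8 and Br9: at 24% of the stretch of the path in which the bonds change, the electronic energy at B3LYP-D3(BJ)/ma-def2-SVP (with p functions on hydrogen) in a conductor-like polarizable continuum model of acetonitrile is 10.5 kcal/mol above the complex of the two partners, with N7-C8 at 2.50 Å (bond order 0.11), C8-Br9 at 2.32 Å (0.66).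

Where does the transition state lie? The transition state lies at 40% of the stretch of the path in which the bonds change. The blind forecast that the transition state would be late does not hold: at the transition state the two forming and breaking bonds stand, on average, at 37% of their change in bond order; under 40% counts as early and over 60% as late, so it is early; the per cent of the stretch measures something else, the place on the way.

In what order do N7-C8 and C8-Br9 change? N7-C8 has made half of its change by 62% of the stretch of the path in which the bonds change, and C8-Br9 has made half of its change by 39% of that stretch. As to the sequence, the blind forecast that N7-C8 would change before C8-Br9 along the path is one that the numbers lean against: they put C8-Br9 ahead, though not by enough on every measure for a firm call.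

How high is the saddle point? For this point the calculation finds a barrier that comes to 17.4 kcal/mol in electronic energy above the complex of the two partners at ωB97M-V/def2-TZVP//B3LYP-D3(BJ)/ma-def2-SVP (with p functions on hydrogen) in a conductor-like polarizable continuum model of acetonitrile. The path itself carries a barrier that comes to 12.1 kcal/mol in electronic energy above the complex of the two partners at B3LYP-D3(BJ)/ma-def2-SVP (with p functions on hydrogen) in a conductor-like polarizable continuum model of acetonitrile. The blind forecast of 20.0 kcal/mol for the barrier in electronic energy above the complex of the two partners at B3LYP-D3(BJ)/ma-def2-SVP (with p functions on hydrogen) in a conductor-like polarizable continuum model of acetonitrile lies 7.9 kcal/mol over the calculated value.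

The next atoms to read are again N7 and Br9: at 99% of the stretch of the path in which the bonds change, the electronic energy at B3LYP-D3(BJ)/ma-def2-SVP (with p functions on hydrogen) in a conductor-like polarizable continuum model of acetonitrile is 9.8 kcal/mol below the complex of the two partners, with N7-C8 at 1.63 Å (bond order 0.84), C8-Br9 at 3.13 Å (0.03). The point at 99% of that stretch is not the path's end: its energy stands 12.4 kcal/mol above the minimum at the product end of the path. The step as a whole has a reaction energy of -22.2 kcal/mol in electronic energy between the minima at the two ends of the path at B3LYP-D3(BJ)/ma-def2-SVP (with p functions on hydrogen) in a conductor-like polarizable continuum model of acetonitrile.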